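B: In `C[SiH2:5][CH2:6]/[CH:7]=[CH:3]/c1cccc(F)c1>>C[SiH2:5][C@H:3](c1cccc(F)c1)[CH:7]=[CH2:6]`, where does silicon stand at the saddle point: on its old carbon, on the new one, or between them?

A: As drawn, from left to right, this step is a 1,3-silyl shift of an allylsilane.

B: Read the drawing for me. Which bonds have to change?

A: On the left, Si5 carries a methyl group and two hydrogens and sits on C6, the end carbon of the chain. C6 is joined to C7, C7 is double-bonded to C3, and C3 carries the fluorinated aryl ring. On the right, Si5 sits on C3, next to that ring. So Si5-C6 breaks and Si5-C3 forms. In the same step, C7-C3 drops to a single bond and C6-C7 rises to a double bond.

B: Does silicon cross by way of an intermediate, or does it go straight over?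

A: The path runs in one stage.

B: Then what does the saddle point look like?

A: It has a single imaginary frequency of 294i cm-1. The optimised structure shows 2.36 Å for Si5-C3 and 2.44 Å for Si5-C6 at the transition state. For scale, the reactant has an Si5-C6 distance of 1.91 Å at the reactant end of the path, and the product has an Si5-C3 distance of 1.93 Å at the product end of the path. The bond orders come next: the bond orders are of Wiberg's kind, in the IAO basis and the charges are IAO charges, at B3LYP-D3(BJ)/def2-SVP.

B: How far has each bond come?

A: Si5-C6 stands at 80% of its change in bond order at the transition state, and Si5-C3 stands at 27% of its change in bond order. Along the path Si5-C3 lags behind Si5-C6.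

B: Where does that put the saddle point between the two ends?

A: The two forming and breaking bonds have made 53% of their change in bond order on average at the transition state, and the transition state is central.

B: What happens to the charges on the atom that travels and on the carbon that receives it?

A: The calculation places a charge of 0.80 e on Si5 at the reactant end of the path and a charge of 0.89 e on Si5 at the transition state. Beside those stand a charge of -0.15 e on C3 at the reactant end of the path and a charge of -0.27 e on C3 at the transition state.

B: How high is the climb?

A: Barriers are counted from the minimum at the reactant end of the path; unless something else is named they are given in electronic energy, in the gas phase, at ωB97M-V/def2-TZVP//B3LYP-D3(BJ)/def2-SVP. The computed value is a barrier in electronic energy above the minimum at the reactant end of the path at ωB97M-V/def2-TZVP//B3LYP-D3(BJ)/def2-SVP in the gas phase that comes to 45.9 kcal/mol.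

B: And where does the step end?

A: The step closes with a reaction energy of 4.0 kcal/mol in electronic energy between the minima at the two ends of the path at ωB97M-V/def2-TZVP//B3LYP-D3(BJ)/def2-SVP in the gas phase.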